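Student: What happens when `CCc1ccco1` meets `CC(=O)/C=C/Cl`, and which way round do the two molecules join?

Tutor: Of the four ways these molecules can join, which one has the lowest barrier? Start with the labelled structures, and read them slowly. In `CC[c:7]1o[cH:4][cH:5][cH:6]1` the ring oxygen is bonded to C7, which carries the ethyl group, and to C4, which carries a hydrogen. C6 and C5 complete the five-membered ring. In `CC(=O)/[CH:3]=[CH:8]/Cl` C3 carries the acetyl group and C8 carries the chlorine.

The ring carbons C7 and C4 must each bind one alkene carbon, and there are two ways to pair them. On the ortho paths, C7-C3 forms and C4-C8 forms. On the meta paths, C7-C8 forms and C4-C3 forms. In every case two new bonds form, C6-C5 rises to a double bond and C7-C6, C4-C5 and C3-C8 drop to single bonds. Each way of pairing the atoms then goes by two names, exo and endo, with the same bonds under both names. Four paths stand open: exo ortho, exo meta, endo meta and endo ortho. At each transition state the reacting atoms form a ring of six atoms.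

Two things are open. On each path, how far has each new bond come at the transition state? And how high is each barrier? One word on the yardstick for the bonds: by bond order is meant the Wiberg bond order in the IAO basis, at B3LYP-D3(BJ)/def2-SVP. For the energies, the level is ωB97M-V/def2-TZVP//B3LYP-D3(BJ)/def2-SVP in the gas phase and the energies are given in electronic energy, unless something else is named; a barrier is counted from the separated molecules.

Take the exo ortho path. There C7-C3 has covered 24% of the way to its product bond order at the transition state of the exo ortho path, and C4-C8 has covered 60% of the way to its product bond order. This path has a barrier on the exo ortho path of 17.9 kcal/mol in electronic energy above the separated molecules at ωB97M-V/def2-TZVP//B3LYP-D3(BJ)/def2-SVP in the gas phase.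

Now turn to the exo meta path, where C7 pairs with C8 and C4 pairs with C3. Here C7-C8 has covered 55% of the way to its product bond order at the transition state of the exo meta path, and C4-C3 has covered 35% of the way to its product bond order. This path shows a barrier on the exo meta path of 18.2 kcal/mol in electronic energy above the separated molecules at ωB97M-V/def2-TZVP//B3LYP-D3(BJ)/def2-SVP in the gas phase.

The endo meta path makes the same two bonds. In the calculation, C7-C8 has covered 56% of the way to its product bond order at the transition state of the endo meta path, and C4-C3 has covered 37% of the way to its product bond order. Its barrier appears as a barrier on the endo meta path of 18.9 kcal/mol in electronic energy above the separated molecules at ωB97M-V/def2-TZVP//B3LYP-D3(BJ)/def2-SVP in the gas phase.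

That leaves the endo ortho path. Here C7-C3 has covered 25% of the way to its product bond order at the transition state of the endo ortho path, and C4-C8 has covered 62% of the way to its product bond order. This path has a barrier on the endo ortho path of 17.4 kcal/mol in electronic energy above the separated molecules at ωB97M-V/def2-TZVP//B3LYP-D3(BJ)/def2-SVP in the gas phase.

Back to the opening question, and to the two ortho paths side by side: the barrier in electronic energy above the separated molecules at ωB97M-V/def2-TZVP//B3LYP-D3(BJ)/def2-SVP in the gas phase of the endo ortho path and that of the exo ortho path lie 0.5 kcal/mol apart, which counts as about the same. The endo ortho path and the exo ortho path lie too close to name a winner. Across all four paths the calculation shows a range of 1.5 kcal/mol between the lowest and the highest value of the barrier in electronic energy above the separated molecules at ωB97M-V/def2-TZVP//B3LYP-D3(BJ)/def2-SVP in the gas phase in the series. Between the two endo paths, the barrier in electronic energy above the separated molecules at ωB97M-V/def2-TZVP//B3LYP-D3(BJ)/def2-SVP in the gas phase on the endo ortho path, 17.4 kcal/mol, is lower than that on the endo meta path, 18.9 kcal/mol.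

What lies beyond each transition state? The exo ortho path comes to a reaction energy on the exo ortho path of -13.8 kcal/mol in electronic energy between the separate, relaxed molecules of the two sides at ωB97M-V/def2-TZVP//B3LYP-D3(BJ)/def2-SVP in the gas phase. The exo meta path comes to a reaction energy on the exo meta path of -15.0 kcal/mol in electronic energy between the separate, relaxed molecules of the two sides at ωB97M-V/def2-TZVP//B3LYP-D3(BJ)/def2-SVP in the gas phase. The endo meta path comes to a reaction energy on the endo meta path of -14.2 kcal/mol in electronic energy between the separate, relaxed molecules of the two sides at ωB97M-V/def2-TZVP//B3LYP-D3(BJ)/def2-SVP in the gas phase. The endo ortho path comes to a reaction energy on the endo ortho path of -14.9 kcal/mol in electronic energy between the separate, relaxed molecules of the two sides at ωB97M-V/def2-TZVP//B3LYP-D3(BJ)/def2-SVP in the gas phase.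

What sets the transition states apart? Begin with the ortho paths and the question of which new bond has come further: at the transition state of the exo ortho path, C4-C8 is further along than C7-C3, and C4-C8 is further along than C7-C3 at the transition state of the endo ortho path. On the meta side, C7-C8 is further along than C4-C3 at the transition state of the exo meta path. Where on the way from the molecules to the product does each transition state stand? In the calculation, the transition state is central in all four paths. And how evenly do the two new bonds form on each path? Set side by side, the paths stand in rising order of the synchronicity at the transition state: the endo ortho path, 0.57, and the exo ortho path, 0.58, about the same; the exo meta path, 0.77, and the endo meta path, 0.80, about the same.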